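The forecaster saw the structures of the two sides, the list of bonds that change, the level and the medium, and it saw no number from the calculation. In the reactant, `[CH2:4]=[C:7]([CH2:1][N+:5](C)(C)[O-:6])C(OC)OC`, N5 bears two methyl groups, a formal positive charge and the formally negative oxygen O6. N5 is joined through C1 to C7, and C7 carries the dimethoxymethyl group and a double bond to C4. In the product, `[CH2:1]=[C:7]([CH2:4][O:6][N:5](C)C)C(OC)OC`, O6 stands between N5 and C4, and N5 and O6 carry no formal charge. C4-O6 forms and C1-N5 breaks, while C7-C1 rises to a double bond and C4-C7 drops to a single bond. What lay outside the forecaster's view was everything about the saddle point: its height, its bond lengths and its place along the path.

The forecaster reasoned that the step would remove the charge separation between N5 and O6, and it expected a product lying well below the reactant. It reasoned that a step with so strong a driving force should pass through a transition state that looks like the reactant, an early one. The forecaster judged that the dimethoxymethyl group should have only a mild effect on the alkene. The forecaster thought that the two methyl groups should weaken the bond from N5 to C1 and help it cleave. The forecaster argued that nothing around the molecule would favour the charge-separated reactant, and it concluded that this should hold the barrier down. The forecaster expected C1-N5 to be stretched a little further along than C4-O6 at the transition state, because the loss of the charge separation should begin as soon as C1-N5 loosened. The forecaster concluded with a value for the barrier and a value for each of the two lengths.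

The calculation takes up the same questions in turn. What follows is electronic energy at ωB97M-V/def2-TZVP on geometries from B3LYP-D3(BJ)/def2-SVP in the gas phase wherever nothing else is named, with each barrier counted from the reactant at its lowest located minimum. Its saddle point has a single imaginary frequency of 208i cm-1, and the path has a single stage. The climb from the reactant to this saddle point comes to a 23.5 kcal/mol barrier in electronic energy above the reactant at its lowest located minimum at ωB97M-V/def2-TZVP//B3LYP-D3(BJ)/def2-SVP in the gas phase. The blind forecast of 22.0 kcal/mol for the barrier in electronic energy above the reactant at its lowest located minimum at ωB97M-V/def2-TZVP//B3LYP-D3(BJ)/def2-SVP in the gas phase came out 1.5 kcal/mol too low, which counts as a hit. For the step as a whole the calculation gives a -9.4 kcal/mol reaction energy in electronic energy between the separate, relaxed molecules of the two sides at ωB97M-V/def2-TZVP//B3LYP-D3(BJ)/def2-SVP in the gas phase.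

On the side of the departing nitrogen, the path begins with C1-N5 at 1.57 Å at the reactant end of the path, and the optimised saddle point has C1-N5 at 2.21 Å at the transition state. The forecast of 2.15 Å for C1-N5 came out 0.06 Å too short, which counts as a hit. On the side of the incoming oxygen, the path ends with C4-O6 at 1.43 Å at the product end of the path, and the saddle point has C4-O6 at 2.12 Å at the transition state. The forecast of 2.05 Å for C4-O6 came out 0.07 Å too short, which counts as a hit.

The lengths leave open how far each bond has travelled, and for that the electronic structure is needed. Bond orders are Wiberg bond orders in the IAO basis and charges are IAO charges, at B3LYP-D3(BJ)/def2-SVP. The saddle point has a bond order of 0.35 for C4-O6 at the transition state and a bond order of 0.32 for C1-N5. Along the carbon chain it has a bond order of 1.44 for C7-C1 and a bond order of 1.47 for C4-C7. The charge runs from -0.70 e on O6 at the reactant end of the path to -0.45 e on O6 at the transition state. Its neighbour runs from 0.28 e on N5 at the reactant end of the path to 0.14 e on N5 at the transition state. C4-O6 has covered 36% of the way to its product bond order, and C1-N5 has covered 63% of the way to its product bond order. The two forming and breaking bonds have made 49% of their change in bond order on average. As for the place of the saddle point along the path, the blind forecast that the transition state would be early does not hold: this is a central transition state.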